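Note to self, structures first. Start from the groups on the reacting atoms in the drawn step, `F[C:8]F.C[C:6](C(F)(F)F)=[CH2:1]>>C[C@@:6]1(C(F)(F)F)[C:8](F)(F)[CH2:1]1`. As drawn, from left to right, this step is an addition of a singlet carbene to an alkene (cyclopropanation).

Left side, two molecules. The small one is the carbene: C8 carries two fluorines and has no other neighbour. The other is the alkene, with its double bond between C6 and C1. C1 is a bare methylene end with two hydrogens. C6 is the substituted end, carrying a methyl group and a trifluoromethyl group, so the two alkene carbons are drawn unlike each other. Neither molecule on the left is drawn with a stereocentre.

Right side, one molecule, a cyclopropane with a three-membered ring. The new bonds are C8-C1 and C8-C6, both at the carbene carbon, and both form in the same step. C1-C6 drops to a single bond, and no bond between two atoms is gone. C8 has two neighbours on the left and four on the right. C6 ends up with four different neighbours, and the product is drawn as one of its two mirror forms, with the configuration at C6 specified.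

One set of geometries, optimised at B3LYP-D3(BJ)/def2-SVP, serves both levels; by reaction energy is meant the difference between the separate, relaxed molecules of the two sides; the comparison is of electronic energies in the gas phase. This step's reaction energy is -52.3 kcal/mol at M06-2X/def2-TZVP and -48.8 kcal/mol at ωB97M-V/def2-TZVP; the shift is +3.5 kcal/mol. For this class (134 counted steps), the same change of level shifts the reaction energy by +2.9 kcal/mol in the median, by +2.3 kcal/mol to +3.4 kcal/mol in eight of ten; this step is among those counted and lies over that span. For a further step of this class, the estimate of the reaction energy at ωB97M-V/def2-TZVP is the value at M06-2X/def2-TZVP plus 2.9 kcal/mol, with a margin of 0.6 kcal/mol (how far the span above reaches from its median); it is the shift's spread that the margin measures: how near either level comes to the true value is another matter. Applied to this step, the rule turns -52.3 kcal/mol into -49.4 kcal/mol (plus 2.9 kcal/mol); the calculation at ωB97M-V/def2-TZVP has -48.8 kcal/mol, 0.6 kcal/mol away, inside the margin; a step beyond the span's end nearer the median can still lie inside the margin, which is the span's longer side.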